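I take the drawing as it stands: `CC(C)(C)[C:6]1=[C:9](C)[CH2:8]O[CH2:5]1>>CC(C)(C)[c:6]1[c:9](C)[cH:8]o[cH:5]1.[H][H]`. The forecaster thought of two hydrogens coming together across the ring. The step drawn here, read from left to right, is a loss of dihydrogen from a five-membered ring (a 1,4-elimination across the ring).

I read the atoms before anything else. The ring has five atoms, four carbons and one oxygen. C5 and C8 both stand next to the oxygen. H5 sits on C5 and H8 sits on C8. A double bond joins C6 and C9. C6 bears the tert-butyl group and C9 bears the methyl group. Two bonds break, H5-C5 and C8-H8. One forms, H5-H8. On the right side stands a furan ring, with a hydrogen molecule gone from it.

Now the reasoning from these structures. The forecaster pictured a single symmetric transition state. The forecaster assumed the tert-butyl and methyl groups to be remote spectators. The forecaster reasoned that like carbons beside one oxygen would give almost identical lengths for H5-C5 and C8-H8. Both bonds should be stretched equally. The forecaster argued that these bonds must be substantially broken before the furan ring and H5-H8 pay back the cost. The approach of two hydrogens over a small ring should cost energy as well. The forecaster judged the barrier from these costs. The forecaster reasoned that the gain of the furan ring would be offset by trading two carbon-hydrogen bonds for one hydrogen molecule. It concluded that the transition state should be central.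

That is the forecast. I commit to a plan now: geometry, then electrons, then energy.

The saddle point carries a single imaginary frequency of 1587i cm-1. The path runs in one stage.

I start on the C5 side, with H5-C5 at 1.11 Å at the reactant end of the path. Next comes H5-C5 at 1.51 Å at the transition state. The forecast of 1.45 Å for H5-C5 was 0.06 Å too short, which counts as a hit.

I cross to the C8 side, with C8-H8 at 1.11 Å at the reactant end of the path. Next comes C8-H8 at 1.50 Å at the transition state. The forecast of 1.45 Å for C8-H8 was 0.05 Å too short, which counts as a hit. I set the two side by side: H5-C5 at the transition state, 1.51 Å, and C8-H8, 1.50 Å, are about the same.

Then the third bond. The calculation has H5-H8 at 1.07 Å at the transition state, and the path ends with H5-H8 at 0.76 Å at the product end of the path.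

What does the motion at the saddle look like? H5-H8 makes up 53% of the stretching of the three forming and breaking bonds in the imaginary mode. On the two carbon sides, H5-C5 makes up 23% of the stretching of the three forming and breaking bonds in the imaginary mode, and C8-H8 makes up 23% of the stretching of the three forming and breaking bonds in the imaginary mode.

I turn to the electrons. Charges are IAO charges and bond orders are Wiberg bond orders in the IAO basis, at B3LYP-D3(BJ)/def2-SVP. I read three bond orders: a bond order of 0.46 for H5-C5 at the transition state, a bond order of 0.47 for C8-H8 and a bond order of 0.42 for H5-H8. The ring has its own three: a bond order of 1.23 for C5-C6, a bond order of 1.22 for C9-C8 and a bond order of 1.56 for C6-C9.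

Now the charges on the two moving hydrogens. One of them begins as H5 with a charge of 0.12 e at the reactant end of the path and then appears as H5 with a charge of -0.01 e at the transition state. The other begins as H8 with a charge of 0.11 e at the reactant end of the path and then appears as H8 with a charge of -0.01 e at the transition state.

How far has each bond come? H5-C5 has made 50% of its change in bond order. C8-H8 has made 50% of its change in bond order. H5-H8 has made 42% of its change in bond order. On average the three forming and breaking bonds stand at 47% of their change in bond order. The path also yields a synchronicity of 0.94 at the transition state. On the position of the saddle point, the blind forecast that the transition state would be central holds: the transition state is central.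

Energy is the last thing on my plan. Energies are given in electronic energy at ωB97M-V/def2-TZVP//B3LYP-D3(BJ)/def2-SVP in the gas phase, unless something else is named, and a barrier is counted from the minimum at the reactant end of the path. I check the surroundings once. Going from the gas phase to the SMD (solvation model based on density) continuum model of acetonitrile at B3LYP-D3(BJ)/def2-SVP, in electronic energy, moves the barrier, counted from the reactant at its lowest located minimum, by 0.1 kcal/mol, which counts as about the same. Going from the gas phase to the SMD (solvation model based on density) continuum model of toluene at B3LYP-D3(BJ)/def2-SVP, in electronic energy, moves the barrier, counted from the reactant at its lowest located minimum, by 0.3 kcal/mol, which counts as about the same.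

I compare the two ends of the path, where the calculation has a reaction energy in electronic energy between the minima at the two ends of the path at ωB97M-V/def2-TZVP//B3LYP-D3(BJ)/def2-SVP in the gas phase that comes to 12.2 kcal/mol.

Now the climb itself, method by method. On the geometries optimised at B3LYP-D3(BJ)/def2-SVP, the saddle point's and those of the minima on both sides, the barrier in electronic energy above the minimum at the reactant end of the path in the gas phase comes to 50.3 kcal/mol at B3LYP-D3(BJ)/def2-SVP, 51.8 kcal/mol at B3LYP-D3(BJ)/def2-TZVP, 54.6 kcal/mol at M06-2X/def2-TZVP, 49.3 kcal/mol at PBE0-D3(BJ)/def2-SVP and 52.9 kcal/mol at ωB97M-V/def2-TZVP. The blind forecast of 47.0 kcal/mol for the barrier in electronic energy above the minimum at the reactant end of the path at ωB97M-V/def2-TZVP//B3LYP-D3(BJ)/def2-SVP in the gas phase was 5.9 kcal/mol too low.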